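`[H]/[N:6]=[C:3](\N)[C:4](C)=[C:2](C)C`

Four atoms carry every change in this step: N6, C3, C4 and C2, and at the saddle point they form a ring of four atoms. The starting material is `[H]/[N:6]=[C:3](\N)[C:4](C)=[C:2](C)C`. Read along its chain: the imine nitrogen N6 is doubly bonded to C3, C3 also bears an amino group, C3 is singly bonded to C4, and C4 is doubly bonded to C2, which holds two methyl groups. The product is `C[C:4]1=[C:3](N)[NH:6][C:2]1(C)C`. What has to happen between the two drawings? C2-N6 forms. C4-C2 drops to a single bond. C3-C4 rises to a double bond. C3-N6 drops to a single bond. N6 keeps its hydrogen throughout, and the amino group on C3 stays where it was.

So much can be read from the structures. What they leave open is the height of the saddle point, and a height means something only once its terms are fixed. Before any value, then, the convention: energies are given in electronic energy at B3LYP-D3(BJ)/def2-SVP in the gas phase, unless something else is named, and a barrier is counted from the minimum at the reactant end of the path.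

How high is the climb, and how firmly does that value stand once the description of the electrons is changed? The saddle point and the minima on both sides were optimised once only, and every other level is a single point on those structures. For the climb, the barrier in electronic energy above the minimum at the reactant end of the path in the gas phase, always with the saddle point and the minima on both sides as optimised at B3LYP-D3(BJ)/def2-SVP, comes to 43.4 kcal/mol at B3LYP-D3(BJ)/def2-SVP, 43.3 kcal/mol at B3LYP/def2-SVP, 46.3 kcal/mol at M06-2X/def2-TZVP and 44.4 kcal/mol at ωB97M-V/def2-TZVP.

What does the dispersion term contribute on its own? The calculation gives a direct answer: at B3LYP-D3(BJ)/def2-SVP, in electronic energy, the D3(BJ) dispersion term moves the barrier, counted from the minimum at the reactant end of the path, by 0.1 kcal/mol, which counts as about the same.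

Next question: what happens on passing to the two remaining levels? Set against B3LYP-D3(BJ)/def2-SVP, M06-2X/def2-TZVP//B3LYP-D3(BJ)/def2-SVP raises the barrier, counted from the minimum at the reactant end of the path, by 2.9 kcal/mol, both in electronic energy in the gas phase. Set against B3LYP-D3(BJ)/def2-SVP, ωB97M-V/def2-TZVP//B3LYP-D3(BJ)/def2-SVP moves the barrier, counted from the minimum at the reactant end of the path, by 1.0 kcal/mol, which counts as about the same, both in electronic energy in the gas phase.

Where does the closed product lie against the open chain? At the geometry's own level the calculation gives a 15.8 kcal/mol reaction energy in electronic energy between the minima at the two ends of the path at B3LYP-D3(BJ)/def2-SVP in the gas phase. With the dispersion term left out it gives a 15.1 kcal/mol reaction energy in electronic energy between the minima at the two ends of the path at B3LYP/def2-SVP//B3LYP-D3(BJ)/def2-SVP in the gas phase. The next level gives a 14.8 kcal/mol reaction energy in electronic energy between the minima at the two ends of the path at M06-2X/def2-TZVP//B3LYP-D3(BJ)/def2-SVP in the gas phase. The remaining one gives a 14.1 kcal/mol reaction energy in electronic energy between the minima at the two ends of the path at ωB97M-V/def2-TZVP//B3LYP-D3(BJ)/def2-SVP in the gas phase.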